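`[CH2:5]=[N+:8]=[N-:9].CC(C)(C)O[CH:1]=[C:6](C)C>>CC(C)(C)O[C@H:1]1[N:9]=[N:8][CH2:5][C:6]1(C)C`

`[CH2:5]=[N+:8]=[N-:9].C[C:6](C)=[CH:1]C1CCCC1>>C[C:6]1(C)[CH2:5][N:8]=[N:9][C@@H:1]1C1CCCC1`

Each of the two reactions drawn here, read from left to right, is a 1,3-dipolar cycloaddition of a diazo compound to an alkene.

The single change between the two structures lies on C1 of the alkene: the tert-butoxy member has a tert-butoxy group there, joined through its oxygen, and the cyclopentyl member has a cyclopentyl ring there, joined through a ring carbon. The rest of the drawing is shared. One partner in both members is diazomethane, the chain C5, N8, N9, with a formal positive charge on N8 and a formal negative charge on N9. The other partner is an alkene in which C1 carries one hydrogen and the varied group, and C6 carries two methyl groups. Two bonds form: C5-C6 joins the methylene end of the diazo compound to the dimethyl-bearing alkene carbon, and N9-C1 joins the terminal nitrogen to the carbon with the varied group. No bond breaks outright. C5-N8 drops to a single bond, and C6-C1 drops to a single bond. N8-N9 is drawn double on both sides of the arrow. The varied group sits directly on C1, an atom that gains a bond. Each product is a ring of five atoms, running C1, C6, C5, N8, N9, and carries no formal charges.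

Both members' barriers are counted from the separated molecules; the kind of energy and the level stay the same throughout: electronic energy, at B3LYP-D3(BJ)/def2-SVP; no lower barrier is named where the two lie within 1.0 kcal/mol; the geometries come from the gas phase for both media. In the gas phase one finds a barrier of 17.5 kcal/mol for the tert-butoxy member and of 16.5 kcal/mol for the cyclopentyl member; at 1.0 kcal/mol apart the two are too close to call. The tert-butoxy member's barrier stands at 18.8 kcal/mol and the cyclopentyl member's at 17.4 kcal/mol in a conductor-like polarizable continuum model of acetonitrile, a gap of 1.4 kcal/mol with the cyclopentyl member as the lower. The change from the gas phase to the conductor-like model of acetonitrile moves the tert-butoxy member's barrier by +1.3 kcal/mol and the cyclopentyl member's by +0.9 kcal/mol; with its sign, as the cyclopentyl member's barrier less the tert-butoxy member's, the gap reads -1.0 kcal/mol and then -1.4 kcal/mol: a move of 0.4 kcal/mol. Over 142 counted pairs, made of 162 reactions of this class, by size, the median move is 0.8 kcal/mol for a barrier and 0.5 kcal/mol for a gap, and eight gaps of ten move by 1.1 kcal/mol or less; the order that is called in the gas phase, in 118 pairs, stands in the conductor-like model of acetonitrile in 112, is turned round in none and is too close to call in 6; this pair is one of those counted. For a further pair of this class, carry the gap over from the gas phase to the conductor-like model of acetonitrile unchanged and allow 1.1 kcal/mol, which covers eight cases of ten; a single barrier moves further, though by less than twice as much: 0.8 kcal/mol in the median against 0.5 kcal/mol; what is counted is what the change of medium does to a pair's gap, not the error of the continuum model. With 0.4 kcal/mol, the move of this pair's gap lies within the allowance of 1.1 kcal/mol; too close to call in the gas phase, the pair's order is called in the conductor-like model of acetonitrile: the cyclopentyl member has the lower barrier.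

How often such an estimate holds was counted on some computed cases of the class; for further cases it may hold less often.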